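I start with the drawing: `C/[N:6]=[CH:7]/C.C[CH2:8][CH3:4]>>C[CH:8]=[CH2:4].C[NH:6][CH2:7]C`. N6 carries a methyl group. C7 carries a methyl group and one hydrogen. In the three-carbon chain, C8 is the middle carbon, with a methyl group on it, and C4 is an end carbon.

Now I read off the changes. C8-H8 breaks and H8-C7 forms. C4-H4 breaks and H4-N6 forms. C8-C4 rises to a double bond. C7-N6 drops to a single bond. That is two bonds formed and two broken, and the chain ends up with a double bond. At the saddle point the reacting atoms form a ring of six atoms. I take that as settled.

The saddle point and the minima on both sides were optimised at B3LYP-D3(BJ)/def2-SVP, in the gas phase. Every other level is a single point on those geometries. That leaves me three questions. How high is the barrier at the geometry's own level? What do the other levels give? How far does each of them stand from the geometry's own level?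

I need a convention now: barriers are counted from the separated molecules; unless something else is named they are given in electronic energy, in the gas phase, at B3LYP-D3(BJ)/def2-SVP. I begin with the geometry's own level, where the calculation gives a barrier of 45.0 kcal/mol in electronic energy above the separated molecules at B3LYP-D3(BJ)/def2-SVP in the gas phase. I keep the geometries and take the next name on my list, which yields a barrier of 51.3 kcal/mol in electronic energy above the separated molecules at B3LYP/def2-SVP//B3LYP-D3(BJ)/def2-SVP in the gas phase. Then I change the functional and the basis set in one move, and this single point yields a barrier of 52.2 kcal/mol in electronic energy above the separated molecules at M06-2X/def2-TZVP//B3LYP-D3(BJ)/def2-SVP in the gas phase.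

Next I look at the two sides of the reaction, in the same order of levels. The geometry's own level has a reaction energy in electronic energy between the separate, relaxed molecules of the two sides at B3LYP-D3(BJ)/def2-SVP in the gas phase that comes to 11.6 kcal/mol. The next single point has a reaction energy in electronic energy between the separate, relaxed molecules of the two sides at B3LYP/def2-SVP//B3LYP-D3(BJ)/def2-SVP in the gas phase that comes to 11.9 kcal/mol. The remaining one has a reaction energy in electronic energy between the separate, relaxed molecules of the two sides at M06-2X/def2-TZVP//B3LYP-D3(BJ)/def2-SVP in the gas phase that comes to 10.2 kcal/mol.

That leaves my third question, and I keep the same order for the barrier. Set against B3LYP-D3(BJ)/def2-SVP, B3LYP/def2-SVP//B3LYP-D3(BJ)/def2-SVP raises the barrier, counted from the separated molecules, by 6.3 kcal/mol, both in electronic energy in the gas phase. Then, set against B3LYP-D3(BJ)/def2-SVP, M06-2X/def2-TZVP//B3LYP-D3(BJ)/def2-SVP raises the barrier, counted from the separated molecules, by 7.2 kcal/mol, both in electronic energy in the gas phase.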